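How high is the barrier when this diene passes a hydrogen along its carbon chain, and how far does that height differ from one calculation to the next?

Start with the reaction as drawn: `COc1ccc([C:2](=[CH2:7])/[CH:4]=[CH:8]\[CH3:5])cc1>>COc1ccc(/[C:2]([CH3:7])=[CH:4]/[CH:8]=[CH2:5])cc1`. Take the left side atom by atom. C2 carries a benzene ring, whose methoxy group stands para to C2, and it also carries a terminal methylene, C7. The third neighbour of C2 is C4, a carbon with one hydrogen, double-bonded to C8, which also has one hydrogen. C8 in turn carries a methyl group, C5, and H5 is one of the three hydrogens of that group. So the chain runs C7, C2, C4, C8, C5: five carbons, with double bonds at C2-C7 and C8-C4 and a saturated carbon at the end. The diene part is C7, C2, C4 and C8, and C5 hangs on its end. The C8-C4 double bond is drawn cis, with C2 and C5 on the same side of it.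

Now read the right side in the same way. C7 has become a methyl group on C2, and C5 has become a terminal methylene on C8. H5 has therefore left one end of the chain and sits on the other. The right side is again a diene, now C2, C4, C8 and C5, with the benzene ring and the new methyl group both on C2. Every double bond has moved along by one position: C4-C2 and C5-C8 are double on the right, while C8-C4 and C2-C7 are single. The ring and its methoxy group keep all their bonds, and the carbon skeleton stays as it was. Just one bond breaks outright, H5-C5, and just one new bond forms, H5-C7.

Each number in a solvent rests on single points at the gas-phase geometries, in electronic energy at B3LYP-D3(BJ)/def2-SVP, and is set against the gas phase; the barrier is counted from the minimum at the reactant end of the path; up to 0.5 kcal/mol counts as about the same. The calculation gives a barrier of 32.1 kcal/mol in the gas phase. The conductor-like model lowers the barrier by 0.3 kcal/mol in acetonitrile and lowers it by 0.1 kcal/mol in toluene: both count as about the same as in the gas phase. SMD lowers the barrier by 0.4 kcal/mol in acetonitrile and lowers it by 0.2 kcal/mol in toluene: both count as about the same as in the gas phase. Which of the two continuum models is used, the conductor-like one or SMD, moves the barrier by no more than 0.5 kcal/mol for either solvent. By charge is meant the IAO charge. The named atoms are the five chain carbons C7, C2, C4, C8 and C5 and the travelling hydrogen H5: at them H5-C5 breaks, H5-C7 forms, C5-C8 and C4-C2 rise to double bonds, and C8-C4 and C2-C7 drop to single bonds. Signs aside, the named atoms bear about as much charge at the transition state as at the reactant end of the path. In every 100 steps computed alike whose named atoms bear about as much charge, signs aside, at the transition state, acetonitrile in the conductor-like model lowers the barrier in 51, raises it in 16 and leaves it about the same in 33: this step belongs to the 33 with about the same barrier; in SMD acetonitrile leaves this step's barrier about the same.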